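`C1CC1[C:9]#[N+:4][O-:1].N#C/[CH:2]=[CH:5]/Cl>>N#C[C@H:2]1[O:1][N:4]=[C:9](C2CC2)[C@@H:5]1Cl`

`C1CC1[C:9]#[N+:4][O-:1].CO/[CH:5]=[CH:2]/C#N>>CO[C@@H:5]1[C:9](C2CC2)=[N:4][O:1][C@H:2]1C#N`

The two reactions drawn here belong to one class: read from left to right, each is a 1,3-dipolar cycloaddition of a nitrile oxide to an alkene.

What stays the same in both reactions is the nitrile oxide and the set of atoms that react. The nitrile oxide carries a cyclopropyl ring on its carbon C9, which is joined to N4, and N4 is joined in turn to the oxygen O1; N4 bears the formal positive charge and O1 the formal negative one. The partner in each case is an alkene with a double bond between C2 and C5 and a cyano group on C2. Two bonds form, C9-C5 and O1-C2, and no bond breaks as drawn. The C5-C2 bond drops to a single bond, and C9-N4, triple as drawn in the nitrile oxide, is a double bond in the product. The one group that is changed stands on C5, an atom that gains a bond: a chlorine atom in the chloro member, and a methoxy group, attached through its oxygen, in the methoxy member. Each product is an isoxazoline, a ring of five atoms running O1, N4, C9, C5, C2, with stereocentres at C2 and C5.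

No lower barrier is named where the two lie within 1.0 kcal/mol; the zero of both barriers is the separated molecules; both kinds of energy are asked on one set of geometries, optimised at B3LYP-D3(BJ)/def2-SVP, with the harmonic frequencies from there; the level and the medium stay the same throughout: B3LYP-D3(BJ)/def2-SVP, in the gas phase; the free energies are for 298.15 K, each molecule taken as an ideal gas at 1 atm; the free energy, unlike the electronic energy, counts that two separate molecules give up free motion to reach one saddle point.

In electronic energy, the chloro member has a barrier of 8.2 kcal/mol and the methoxy member one of 13.3 kcal/mol: the two lie 5.1 kcal/mol apart, and the chloro member has the lower barrier.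

The barriers in free energy are 21.5 kcal/mol for the chloro member and 26.2 kcal/mol for the methoxy member: the chloro member has the lower one, by 4.7 kcal/mol.

The change from electronic energy to free energy moves the chloro member's barrier by +13.3 kcal/mol and the methoxy member's by +12.9 kcal/mol; the gap between the two, counted as the methoxy member's barrier less the chloro member's, changes from +5.1 kcal/mol to +4.7 kcal/mol, by 0.4 kcal/mol.

For the 781 pairs counted in this class, which 884 reactions make up, a single barrier moves by a median of 13.0 kcal/mol, the gap of a pair by a median of 0.4 kcal/mol, signs left aside; eight of ten gaps keep within 0.8 kcal/mol; of the 445 pairs whose gap is called in electronic energy, the order is kept in free energy by 367, turned round by none and too close to call for 78; this pair is among those counted.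

Where a further pair of the class comes in, what the gap is in electronic energy serves as the estimate in free energy, and 0.8 kcal/mol is what eight of ten keep within; a barrier by itself moves by 13.0 kcal/mol in the median, at least twice as far as a gap (0.4 kcal/mol); the 0.8 kcal/mol comes from the spread of the gaps' moves and holds nothing of the error of the harmonic treatment.

The gap of this pair moves by 0.4 kcal/mol, which lies within the 0.8 kcal/mol of eight in ten; the order of the two holds, with the chloro member the lower in electronic energy as in free energy.

How often such an estimate holds was counted on some computed cases of the class; for further cases it may hold less often.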